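`[CH:2]#[N+:7][CH2-:5].CC(C)(C)[C:6]#[CH:8]>>CC(C)(C)[C:6]1=[CH:8][CH:2]=[N:7][CH2:5]1`

`[CH:2]#[N+:7][CH2-:5].C[Si](C)(C)[C:6]#[CH:8]>>C[Si](C)(C)[C:6]1=[CH:8][CH:2]=[N:7][CH2:5]1`

The pair shown is made of two reactions of a single class: each time, from left to right as drawn, a 1,3-dipolar cycloaddition of a nitrile ylide to an alkyne.

The tert-butyl member and the trimethylsilyl member start from the same nitrile ylide. In each, the left-hand side is two molecules, the ylide and a terminal alkyne, and the right-hand side is one molecule holding a five-membered ring of C2, C8, C6, C5 and N7. The right-hand side has two bonds that the left-hand side lacks: C2-C8 and C5-C6. No link between two atoms is gone outright. The triple bond C6-C8 stands as a double bond in the ring, the carbon-nitrogen triple bond of the ylide stands as a double bond too, and the formal charges on N7 and C5 are gone. The one group that is changed sits directly on C6, an atom that takes a new bond: a tert-butyl group in the tert-butyl member, a trimethylsilyl group in the trimethylsilyl member. On the left-hand side C6 is an alkyne carbon, on the right-hand side a ring carbon.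

Either member's reaction energy is a difference between the separate, relaxed molecules of the two sides: right-hand side less left-hand side; lower means more negative or less positive, and a lower member is named only where the two differ by more than 1.0 kcal/mol; reactants and products keep their gas-phase structures, and the solvent model is applied to these in a single-point calculation; the level B3LYP-D3(BJ)/def2-SVP and electronic energy are common to the four reaction energies.

In the gas phase, -92.1 kcal/mol is computed as the reaction energy of the tert-butyl member, -87.0 kcal/mol as that of the trimethylsilyl member; the two differ by 5.1 kcal/mol, with the tert-butyl member the lower.

In a conductor-like polarizable continuum model of toluene the reaction energy of the tert-butyl member is -91.6 kcal/mol and that of the trimethylsilyl member -86.2 kcal/mol: a difference of 5.4 kcal/mol, and the tert-butyl member lies lower.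

On paper, the trimethylsilyl member's reaction forwards and the tert-butyl member's backwards add up to an exchange, whose energy is the trimethylsilyl member's reaction energy less the tert-butyl member's.

Putting the conductor-like model of toluene in place of the gas phase shifts the tert-butyl member's reaction energy by +0.5 kcal/mol and the trimethylsilyl member's by +0.8 kcal/mol: the difference goes from +5.1 kcal/mol to +5.4 kcal/mol, a change of 0.3 kcal/mol.

For this class the count runs over 330 pairs, which draw on 305 reactions: the median shift of a reaction energy is 0.6 kcal/mol in size, the median change of a difference 0.2 kcal/mol; eight in ten differences change by 0.3 kcal/mol or less; a lower member can be named in the gas phase in 193 pairs: in the conductor-like model of toluene the same member is lower in 183, the other in none, and the call is too close in 10; this pair is one of the pairs counted for the class.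

In the case of one more pair from this class, the difference in the conductor-like model of toluene can be put equal to the one in the gas phase, a rule that is off by 0.3 kcal/mol or less eight times out of ten; the lower member stays the lower in 183 of 193 pairs that can be ranked; single reaction energies are shifted at least twice as much, 0.6 kcal/mol against 0.2 kcal/mol in the median; agreement between the two settings is counted; the accuracy of the continuum model is a separate matter.

Held against that rule, this pair's difference changes by 0.3 kcal/mol, within the rule's 0.3 kcal/mol; the tert-butyl member stays the lower member, in the gas phase and in the conductor-like model of toluene.

How often such an estimate holds was counted on some computed cases of the class; for further cases it may hold less often.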